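Start with the groups in `Br[C:7]([CH:6]=[CH2:9])=[CH2:2].CS[C:5]1=[CH:4]C(=O)C=CC1=O>>CS[C@@:5]12C(=O)C=CC(=O)[C@@H:4]1[CH2:2][C:7](Br)=[CH:6][CH2:9]2`. On the left, the bromine sits on C7, an inner carbon of the chain C2, C7, C6, C9. C2 is the methylene end right next to the bromine-bearing carbon. C6, the other inner carbon, carries a hydrogen and is bonded to C9, the second methylene end. On the right, the methylthio group sits on C5 and a hydrogen on C4, and C5-C4 is a double bond of the six-membered ring. That ring holds two carbonyl groups, one next to C5 and one next to C4, and a second carbon-carbon double bond that stays in place in the product.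

Two bonds form: C9-C5 and C2-C4. They close a new six-membered ring of C5, C4, C2, C7, C6 and C9. In the product, C6-C7 has become a double bond, C9-C6 and C7-C2 are single bonds, and C5-C4 is a single bond. The bromine stays on C7 and the methylthio group stays on C5. The step drawn here, read from left to right, is a Diels-Alder reaction.

The saddle point and the minima on both sides were optimised at B3LYP-D3(BJ)/def2-SVP in the gas phase, and every other level here is a single point on those structures. At the saddle point, which is endo, the reacting atoms form a ring of six atoms. How high is the barrier at the geometry's own level? What does each single point give for the same saddle point? And how large is each shift?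

One convention before any energy: unless something else is named, barriers are counted from the separated molecules and given in electronic energy, in the gas phase, at B3LYP-D3(BJ)/def2-SVP. For this pair of molecules, the geometry's own level has a barrier that comes to 6.6 kcal/mol above the separated molecules, in electronic energy at B3LYP-D3(BJ)/def2-SVP in the gas phase. The first single point on the same structures gives a barrier that comes to 6.7 kcal/mol above the separated molecules, in electronic energy at B3LYP-D3(BJ)/6-31G(d)//B3LYP-D3(BJ)/def2-SVP in the gas phase. The second gives a barrier that comes to 11.0 kcal/mol above the separated molecules, in electronic energy at B3LYP-D3(BJ)/def2-TZVP//B3LYP-D3(BJ)/def2-SVP in the gas phase. The third brings in the other functional, with a barrier that comes to 4.3 kcal/mol above the separated molecules, in electronic energy at PBE0-D3(BJ)/def2-SVP//B3LYP-D3(BJ)/def2-SVP in the gas phase. The fourth stays with that functional and has a barrier that comes to 8.0 kcal/mol above the separated molecules, in electronic energy at PBE0-D3(BJ)/def2-TZVP//B3LYP-D3(BJ)/def2-SVP in the gas phase.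

Now the bicyclic product against the two starting molecules, in the same order. The geometry's own level has a -43.0 kcal/mol reaction energy between the separate, relaxed molecules of the two sides, in electronic energy at B3LYP-D3(BJ)/def2-SVP in the gas phase. The first single point gives a -42.2 kcal/mol reaction energy between the separate, relaxed molecules of the two sides, in electronic energy at B3LYP-D3(BJ)/6-31G(d)//B3LYP-D3(BJ)/def2-SVP in the gas phase. The second gives a -34.5 kcal/mol reaction energy between the separate, relaxed molecules of the two sides, in electronic energy at B3LYP-D3(BJ)/def2-TZVP//B3LYP-D3(BJ)/def2-SVP in the gas phase. The third has a -53.6 kcal/mol reaction energy between the separate, relaxed molecules of the two sides, in electronic energy at PBE0-D3(BJ)/def2-SVP//B3LYP-D3(BJ)/def2-SVP in the gas phase. The fourth has a -45.9 kcal/mol reaction energy between the separate, relaxed molecules of the two sides, in electronic energy at PBE0-D3(BJ)/def2-TZVP//B3LYP-D3(BJ)/def2-SVP in the gas phase.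

Back to the barrier for the shifts, one single point at a time. For the first, going from B3LYP-D3(BJ)/def2-SVP to B3LYP-D3(BJ)/6-31G(d)//B3LYP-D3(BJ)/def2-SVP, in electronic energy in the gas phase, moves the barrier, counted from the separated molecules, by 0.1 kcal/mol: the two values count as about the same. For the second, going from B3LYP-D3(BJ)/def2-SVP to B3LYP-D3(BJ)/def2-TZVP//B3LYP-D3(BJ)/def2-SVP, in electronic energy in the gas phase, raises the barrier, counted from the separated molecules, by 4.4 kcal/mol. For the third, going from B3LYP-D3(BJ)/def2-SVP to PBE0-D3(BJ)/def2-SVP//B3LYP-D3(BJ)/def2-SVP, in electronic energy in the gas phase, lowers the barrier, counted from the separated molecules, by 2.3 kcal/mol. For the fourth, going from B3LYP-D3(BJ)/def2-SVP to PBE0-D3(BJ)/def2-TZVP//B3LYP-D3(BJ)/def2-SVP, in electronic energy in the gas phase, raises the barrier, counted from the separated molecules, by 1.4 kcal/mol.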